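The structures as drawn, `COC(=O)CC[C:7]#[CH:6].C[S:4][OH:2]>>COC(=O)CC/[CH:7]=[CH:6]/[S@@:4](C)=[O:2]`, put one hydrogen on the terminal alkyne carbon C6 and a chain of two methylene groups on the internal alkyne carbon C7, and that chain ends in a methyl ester group. The partner is methanesulfenic acid, in which the sulfur S4 carries a methyl group and the oxygen O2, and O2 carries the hydrogen H2. The reacting atoms of the two molecules are C7 and C6 on one side and S4, O2 and H2 on the other. In the single step drawn, H2 passes from oxygen to carbon: the O2-H2 bond breaks and the C7-H2 bond forms, and in the same step the C6-S4 bond forms at the terminal carbon. The link between C7 and C6, a triple bond in the alkyne, is a double bond in the product, drawn in the (E) form. C7 now bears the former H2 beside its chain, and C6 bears the sulfur beside its own hydrogen. S4 is drawn as a stereogenic centre, with a double bond to O2 and with the methyl group and C6 as its other neighbours.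

Of this reaction's class 30 reactions are computed by us and summarised on a card (the numbers of one class's reactions, counted together); each is, as drawn, a syn addition of a sulfenic acid to an alkyne over five centres, giving the vinyl sulfoxide; these reactions all pair a terminal alkyne with methanesulfenic acid or another sulfenic acid; the card takes, of each reaction, the path that forms the new stereogenic double bond in the (E) form; they have 6 to 12 non-hydrogen atoms in all. Measured from the separated molecules, every barrier here is an electronic energy at ωB97M-V/def2-TZVP//B3LYP-D3(BJ)/def2-SVP in the gas phase. From 10.9 kcal/mol to 16.9 kcal/mol run the middle eight tenths of the card's barriers; the median of all is 14.8 kcal/mol. With each member left out in turn, the median of the others misses its barrier by 1.7 kcal/mol on the mean and comes within two kcal/mol for 60% of them. Estimated from the other members alone, this reaction's barrier is 14.9 kcal/mol. The barrier that the calculation finds for this reaction is 14.7 kcal/mol. The range of eight in ten of the card's barriers has this one inside it. At 0.2 kcal/mol too high, the estimate's miss is smaller than the card's mean error of 1.7 kcal/mol. At the saddle point, in eight of ten of the card's reactions C7-H2 measures between 1.43 Å and 1.56 Å; the card's estimate is 1.46 Å, the calculated length 1.45 Å; in eight of ten of the card's reactions C6-S4 measures between 2.31 Å and 2.37 Å; the card's estimate is 2.33 Å, the calculated length 2.34 Å; in eight of ten of the card's reactions O2-H2 measures between 1.10 Å and 1.17 Å; the card's estimate is 1.16 Å, the calculated length 1.16 Å.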